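`c1ccc(C[N:1]=[N+:3]=[N-:6])cc1.C[C:7]1=[CH:5]C1`

Notes to self, azide plus cyclopropene. The ring in which the bonds change at the saddle point has five atoms: N1, N3, N6, C7, C5. Three come from the azide `c1ccc(C[N:1]=[N+:3]=[N-:6])cc1`, where N1 carries the benzyl group, N3 is the central atom with the formal plus charge and N6 is the terminal atom with the formal minus charge. Two come from the cyclopropene `C[C:7]1=[CH:5]C1`, where C7 carries the methyl group and C5 carries a hydrogen.

Reading the drawn structures forward: N1-C5 forms and N6-C7 forms, two new bonds, one at each end of the azide. N1-N3 drops to a single bond, and C5-C7 drops to a single bond. The formal charges on N3 and N6 are gone in the product `C[C@@:7]12C[C@@H:5]1[N:1](Cc1ccccc1)[N:3]=[N:6]2`. The three-membered carbon ring stays intact, and the product is a bicycle in which that small ring shares an edge with the new nitrogen-containing ring. The benzyl nitrogen ends up on the hydrogen-bearing carbon, the terminal nitrogen on the methyl-bearing carbon.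

The saddle point and the minima on both sides were optimised at B3LYP-D3(BJ)/def2-SVP in the gas phase. All other levels are single points on those geometries. Convention for everything below: energies are given in electronic energy at B3LYP-D3(BJ)/def2-SVP in the gas phase, unless something else is named, and a barrier is counted from the separated molecules.

Questions to keep open while reading on. How high is the barrier at the geometry's own level? What does each other level do to it? What is the share of the dispersion term?

Shifts come before the absolute values. Dispersion term by itself: at B3LYP-D3(BJ)/def2-SVP, in electronic energy, the D3(BJ) dispersion term lowers the barrier, counted from the separated molecules, by 8.3 kcal/mol. Keeping the small basis set and changing to the range-separated level, set against B3LYP-D3(BJ)/def2-SVP, ωB97X-D/def2-SVP//B3LYP-D3(BJ)/def2-SVP raises the barrier, counted from the separated molecules, by 3.5 kcal/mol, both in electronic energy in the gas phase. Now the two levels with the triple-zeta basis set. For one of them, set against B3LYP-D3(BJ)/def2-SVP, PBE0-D3(BJ)/def2-TZVP//B3LYP-D3(BJ)/def2-SVP raises the barrier, counted from the separated molecules, by 3.4 kcal/mol, both in electronic energy in the gas phase. For the other, set against B3LYP-D3(BJ)/def2-SVP, ωB97M-V/def2-TZVP//B3LYP-D3(BJ)/def2-SVP raises the barrier, counted from the separated molecules, by 5.4 kcal/mol, both in electronic energy in the gas phase.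

Now the barriers themselves, same order of levels. The geometry's own level has a 9.0 kcal/mol barrier in electronic energy above the separated molecules at B3LYP-D3(BJ)/def2-SVP in the gas phase. Leaving out the dispersion term, the calculation finds a 17.3 kcal/mol barrier in electronic energy above the separated molecules at B3LYP/def2-SVP//B3LYP-D3(BJ)/def2-SVP in the gas phase. Next in line is a 12.5 kcal/mol barrier in electronic energy above the separated molecules at ωB97X-D/def2-SVP//B3LYP-D3(BJ)/def2-SVP in the gas phase. Then comes a 12.4 kcal/mol barrier in electronic energy above the separated molecules at PBE0-D3(BJ)/def2-TZVP//B3LYP-D3(BJ)/def2-SVP in the gas phase. The final entry is a 14.4 kcal/mol barrier in electronic energy above the separated molecules at ωB97M-V/def2-TZVP//B3LYP-D3(BJ)/def2-SVP in the gas phase.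

Reaction energies, kept apart, same order again. Starting point is a reaction energy of -54.0 kcal/mol in electronic energy between the separate, relaxed molecules of the two sides at B3LYP-D3(BJ)/def2-SVP in the gas phase. With the dispersion term left out I have a reaction energy of -47.0 kcal/mol in electronic energy between the separate, relaxed molecules of the two sides at B3LYP/def2-SVP//B3LYP-D3(BJ)/def2-SVP in the gas phase. The range-separated single point in the small basis set yields a reaction energy of -61.4 kcal/mol in electronic energy between the separate, relaxed molecules of the two sides at ωB97X-D/def2-SVP//B3LYP-D3(BJ)/def2-SVP in the gas phase. After that stands a reaction energy of -56.9 kcal/mol in electronic energy between the separate, relaxed molecules of the two sides at PBE0-D3(BJ)/def2-TZVP//B3LYP-D3(BJ)/def2-SVP in the gas phase. The set closes with a reaction energy of -56.7 kcal/mol in electronic energy between the separate, relaxed molecules of the two sides at ωB97M-V/def2-TZVP//B3LYP-D3(BJ)/def2-SVP in the gas phase.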